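Student: Which bonds change in this step, and what margin do I keep on a further step of its kind?

Tutor: Begin with the left side, `O=[C:1]([CH:9]=[N+:8]=[N-:7])[CH2:5]Cc1ccncc1`, and the groups around its reacting atoms. C1 is a ketone carbon: it carries the carbonyl oxygen and has two carbon neighbours, C9 and C5. C9 bears one hydrogen and the diazo group, with N8 bonded to it and N7 at the end of the chain; as drawn, N8 has a formal positive charge and N7 a formal negative one. C5 is a methylene carbon, and a second methylene links it to a pyridine ring, at the position para to the ring nitrogen. The right side has two molecules: dinitrogen, `[N:7]#[N:8]`, and a ketene, `O=[C:1]=[CH:9][CH2:5]Cc1ccncc1`.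

The step drawn here, read from left to right, is a Wolff rearrangement.

C9-N8 breaks, and N7 and N8 leave as dinitrogen, where N8-N7 is a triple bond. C5-C1 breaks and C5-C9 forms: C5 passes from C1 to C9. C1-C9 rises to a double bond, which gives C1 two double bonds, one to oxygen and one to C9. In the ketene, C9 has C1, C5 and its hydrogen as neighbours.

Both levels are run on one set of geometries, from B3LYP-D3(BJ)/def2-SVP; a reaction energy is the difference between the separate, relaxed molecules of the two sides; electronic energies in the gas phase are used throughout. At B3LYP-D3(BJ)/def2-SVP this step's reaction energy is -20.6 kcal/mol; at B3LYP-D3(BJ)/def2-TZVP it is -26.6 kcal/mol; the shift is -6.0 kcal/mol. For this class (110 counted steps), the same change of level shifts the reaction energy by -5.9 kcal/mol in the median, by -6.4 kcal/mol to -5.3 kcal/mol in eight of ten; this step is among those counted and lies inside that span. For a further step in this class, its reaction energy at B3LYP-D3(BJ)/def2-SVP less 5.9 kcal/mol stands for the one at B3LYP-D3(BJ)/def2-TZVP, usually to within 0.6 kcal/mol, as far as that span reaches from the median; it is the shift's spread that the margin measures: how near either level comes to the true value is another matter. For this step the rule yields -20.6 kcal/mol less 5.9 kcal/mol, that is -26.5 kcal/mol; the calculation at B3LYP-D3(BJ)/def2-TZVP has -26.6 kcal/mol, a gap of 0.1 kcal/mol, inside the margin.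

How often such an estimate holds was counted on some computed cases of the class; for further cases it may hold less often.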